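`O=[C:8]1[CH2:7][CH2:9][N:6]1c1ccccc1Cl`

On N6 of `O=[C:8]1[CH2:7][CH2:9][N:6]1c1ccccc1Cl` sits a phenyl ring, with a chlorine on the carbon next to the one bound to nitrogen. Beside N6 stands C8, which bears the carbonyl oxygen, and the two remaining ring atoms, C7 and C9, are plain methylene groups. The four atoms N6, C8, C7 and C9 make up a four-membered ring, in which C7 is joined to C8 and C9 to N6.

Which bonds have to change? In the drawing, C7-C8 and C9-N6 break, and these two stand on opposite sides of the ring. C7-C9 rises to a double bond, and N6-C8 rises to a double bond. The ring is gone in the products: one fragment holds C7 and C9, and the other holds N6, C8 and the phenyl ring with its chlorine.

As drawn, from left to right, this step is a [2+2] cycloreversion of a beta-lactam to an alkene and an isocyanate.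

What would one expect from these structures alone? The forecaster reasoned that two sigma bonds traded for two pi bonds in a single event would mean one transition state and no intermediate. Breaking both bonds at once should also set the height of the barrier, and the forecaster estimated a figure on that ground.

Which bond should go first? The forecaster argued that N6 would be well placed to build up its double bond to C8. Loosening C9-N6 first should let the nitrogen lone pair flow toward C8 while the carbonyl oxygen took up density. The forecaster thought the phenyl ring and its chlorine would stabilise the nitrogen at that stage. Breaking C7-C8 first would leave C7 less well stabilised, so C7-C8 was expected to trail behind C9-N6.

And where on the path should the transition state lie? The forecaster reasoned that a step ending in two fragments would cost energy overall. The forecaster concluded that this cost and the gain from opening the ring would balance, with a central transition state.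

Now the path itself, taken from the reactant end. Energies are given in electronic energy at B3LYP-D3(BJ)/def2-SVP in the gas phase, unless something else is named, and a barrier is counted from the minimum at the reactant end of the path. Bond orders are Wiberg bond orders in the IAO basis.

The place to look on the climb is the pair of ring bonds, with length and bond order side by side. At 27% of the stretch of the path in which the bonds change the electronic energy at B3LYP-D3(BJ)/def2-SVP in the gas phase is 35.3 kcal/mol above the minimum at the reactant end of the path, with C7-C8 at 1.57 Å (bond order 0.88), C9-N6 at 1.96 Å (0.74).

Next comes the top of the climb, the saddle point that joins the two ends of the path. The step has to pass a barrier of 55.5 kcal/mol in electronic energy above the minimum at the reactant end of the path at B3LYP-D3(BJ)/def2-SVP in the gas phase. Beside it stands a barrier of 57.3 kcal/mol in electronic energy above the minimum at the reactant end of the path at ωB97M-V/def2-TZVP//B3LYP-D3(BJ)/def2-SVP in the gas phase. On the height of the climb, the blind forecast of 52.0 kcal/mol for the barrier in electronic energy above the minimum at the reactant end of the path at B3LYP-D3(BJ)/def2-SVP in the gas phase lies 3.5 kcal/mol under the calculated value.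

Where along the path does this saddle point stand? The transition state comes at 67% of the stretch of the path in which the bonds change. The blind forecast that the transition state would be central does not hold: judged by how far the bond changes have come, the transition state is late.

Do the two ring bonds change together or one after the other? The measure to look at is the place on the path that each bond reaches in its own change. C9-N6 is half changed at 50% of the stretch of the path in which the bonds change. For the other ring bond, C7-C8 is half changed at 65% of that stretch. At the transition state, C9-N6 is further along than C7-C8. As for the sequence, the blind forecast that C9-N6 would change before C7-C8 along the path has the numbers leaning in its favour: they put C9-N6 ahead, though not by enough on every measure for a firm call.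

How many stages does the whole path have? The forecast that the path would run in one stage holds: the path runs in one stage.

What is left of the two ring bonds on the other side of the top? The same two lengths and bond orders are the things to read there. At 76% of the stretch of the path in which the bonds change the electronic energy at B3LYP-D3(BJ)/def2-SVP in the gas phase is 54.0 kcal/mol above the minimum at the reactant end of the path, with C7-C8 at 2.04 Å (bond order 0.29), C9-N6 at 2.28 Å (0.10). At 76% of that stretch the path is not yet at its end: the energy there lies 38.8 kcal/mol above the minimum at the product end of the path. The step has a reaction energy in electronic energy between the minima at the two ends of the path at B3LYP-D3(BJ)/def2-SVP in the gas phase that comes to 15.2 kcal/mol.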